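On seeing the structures, the forecaster thought of them as a chain of three nitrogens facing a triple bond. The reaction as drawn: `C/[N:3]=[N+:8](\C)[N-:1]c1ccccc1Cl.Br[C:6]#[CH:4]>>C[N:3]1[N:8](C)[N:1](c2ccccc2Cl)[C:6](Br)=[CH:4]1`. As drawn, from left to right, this step is a 1,3-dipolar cycloaddition of an azimine to an alkyne. Partner A is `C/[N:3]=[N+:8](\C)[N-:1]c1ccccc1Cl`, which bears N1, N3 and N8, and partner B is `[CH:4]#[C:6]Br`, which bears C4 and C6.

What must change? Two bonds form, N3-C4 and N1-C6. N3-N8 drops to a single bond. The product is a five-membered ring of three nitrogens and two carbons, with a double bond between the two carbons. Which groups stand on which atoms? N3 and N8 each carry a methyl group, N1 carries the chlorophenyl group, C6 carries the bromine and C4 carries a hydrogen. So the new bond N1-C6 joins the atom with the aryl group to the atom with the bromine, and the new bond N3-C4 joins a methylated nitrogen to the carbon with the hydrogen.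

How high should the barrier be? The forecaster judged the dipole to be a reactive one of high energy. It reasoned that bending the linear alkyne should cost little distortion. The forecaster concluded that the barrier should be modest.

Which forming bond should be the shorter at the transition state? The forecaster argued that N3 was small and paired with the unsubstituted carbon C4. It reasoned that N1-C6 connected the two atoms with the heavier burden of substituents. The forecaster expected N3-C4 to be shorter at the transition state, with N1-C6 still longer. The forecaster guessed a length for each of them.

And the look of the transition state? The forecaster reasoned that a reactive dipole and a strongly exothermic reaction should bring on the saddle point with both forming bonds still long. It expected the alkyne to be only slightly bent. The forecaster concluded that the transition state should be early.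

Does the path stop anywhere between its two ends? The path runs in one stage, and its saddle point has a single imaginary frequency of 352i cm-1.

How do the frontier orbitals of the two partners stand? The gap from the HOMO of partner A to the LUMO of partner B at B3LYP-D3(BJ)/def2-SVP, 5.6 eV, is smaller than the gap from the HOMO of partner B to the LUMO of partner A at B3LYP-D3(BJ)/def2-SVP, 6.0 eV.

How high is the climb? The level is ωB97M-V/def2-TZVP//B3LYP-D3(BJ)/def2-SVP in the gas phase and the energies are given in electronic energy, unless something else is named; a barrier is counted from the complex of the two partners. The calculation gives a 20.7 kcal/mol barrier in electronic energy above the complex of the two partners at ωB97M-V/def2-TZVP//B3LYP-D3(BJ)/def2-SVP in the gas phase. The blind forecast of 12.0 kcal/mol for the barrier in electronic energy above the complex of the two partners at ωB97M-V/def2-TZVP//B3LYP-D3(BJ)/def2-SVP in the gas phase was 8.7 kcal/mol too low.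

And the whole step? It comes to a -54.2 kcal/mol reaction energy in electronic energy between the minima at the two ends of the path at ωB97M-V/def2-TZVP//B3LYP-D3(BJ)/def2-SVP in the gas phase.

Where do the forming bonds stand at the saddle point? At the carbon with the hydrogen, the optimised structure has an N3-C4 distance of 2.05 Å at the transition state. The forecast of 2.15 Å for N3-C4 was 0.10 Å too long, which counts as a hit. At the carbon with the bromine, the same structure has an N1-C6 distance of 2.20 Å. The forecast of 2.35 Å for N1-C6 was 0.15 Å too long, which counts as a hit. The finished ring has an N3-C4 distance of 1.40 Å at the product end of the path and an N1-C6 distance of 1.44 Å.

How far have the bonds come at the saddle point? The bond orders are of Wiberg's kind, in the IAO basis and the charges are IAO charges, at B3LYP-D3(BJ)/def2-SVP. The two forming bonds show a bond order of 0.38 for N3-C4 at the transition state and a bond order of 0.30 for N1-C6. N3-C4 has covered 34% of the way to its product bond order, and N1-C6 has covered 30% of the way to its product bond order. The chain and the triple bond show a bond order of 1.31 for N3-N8, a bond order of 1.28 for N8-N1 and a bond order of 2.43 for C4-C6.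

What of the charges on the two end nitrogens? One end carries -0.26 e on N3 at the reactant end of the path, set against -0.19 e on N3 at the transition state. The other carries -0.28 e on N1 at the reactant end of the path, set against -0.22 e on N1 at the transition state.

And the motion over the saddle point? N3-C4 makes up 52% of the stretching of the two forming bonds in the imaginary mode, and N1-C6 makes up 48% of the stretching of the two forming bonds in the imaginary mode. The two forming bonds share a synchronicity of 0.95 at the transition state.

What, in the end, is the look of the transition state? On average the two forming bonds stand at 32% of their change in bond order at the transition state. The blind forecast that the transition state would be early holds: this is an early transition state.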